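`C[C:2]#[C:3]C.Fc1c(F)c(F)c([S:7][OH:4])c(F)c1F`

Exam question: what does exchanging the pentafluorophenyl group on S7 for a cyclopropyl group do to the step in which a sulfur compound adds across an alkyne?

The two reactions as drawn are `C[C:2]#[C:3]C.Fc1c(F)c(F)c([S:7][OH:4])c(F)c1F>>C/[CH:2]=[C:3](\C)[S@:7](c1c(F)c(F)c(F)c(F)c1F)=[O:4]` for the pentafluorophenyl member and `C[C:2]#[C:3]C.C1CC1[S:7][OH:4]>>C/[CH:2]=[C:3](\C)[S@@:7](C1CC1)=[O:4]` for the cyclopropyl member. In both, the alkyne `C[C:2]#[C:3]C` carries one methyl group on C2 and one on C3. In both, S7 holds O4, and O4 holds H4. Three bonds are at stake: C2-H4 forms, C3-S7 forms and O4-H4 breaks. The varied group stands directly on S7, an atom that gains a bond. Nothing else differs between the two reactions.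

This leaves three questions. How high is the barrier with each group? What happens at the reacting atoms in each transition state? Where does each reaction end?

For the energies, unless something else is named, barriers are counted from the separated molecules and given in electronic energy, in the gas phase, at ωB97M-V/def2-TZVP//B3LYP-D3(BJ)/def2-SVP. With that convention, going from the pentafluorophenyl member to the cyclopropyl member lowers the barrier in electronic energy above the separated molecules at ωB97M-V/def2-TZVP//B3LYP-D3(BJ)/def2-SVP in the gas phase by 1.4 kcal/mol, from 19.2 kcal/mol to 17.8 kcal/mol.

Turning to the transition states, by bond order is meant the Wiberg bond order in the IAO basis, by charge the IAO charge, at B3LYP-D3(BJ)/def2-SVP. As for their position on the path, the transition state is central in both members.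

The changed group stands on S7, so the inquiry starts at the sulfur atom, the atom that takes up the new carbon. What charge does it carry? At this atom, the charge on S7 at the transition state of the pentafluorophenyl member, 0.65 e, is more positive than that at the transition state of the cyclopropyl member, 0.61 e. The carbon that bonds to S7 is C3, which carries a charge of -0.01 e on C3 at the transition state of the pentafluorophenyl member, beside a charge of -0.03 e on C3 at the transition state of the cyclopropyl member.

Next comes the hydrogen, which passes from O4 to C2. How far has each of these two bonds come? In the calculation, O4-H4 and C2-H4 are about equally far along at the transition state of the pentafluorophenyl member, and O4-H4 and C2-H4 are about equally far along at the transition state of the cyclopropyl member. At the receiving carbon, the charge on C2 at the transition state of the pentafluorophenyl member, -0.16 e, is more positive than that at the transition state of the cyclopropyl member, -0.19 e. For the remaining features of the two saddle points, the two members are about the same in the mean share of their change in bond order that the three forming and breaking bonds have made, the charge on O4, the charge on H4 and the synchronicity, all at the transition state.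

Where does each step end? The computed result is that the reaction energy in electronic energy between the separate, relaxed molecules of the two sides at ωB97M-V/def2-TZVP//B3LYP-D3(BJ)/def2-SVP in the gas phase for the pentafluorophenyl member, -23.7 kcal/mol, is higher than that for the cyclopropyl member, -27.6 kcal/mol.

Finally, the barrier in electronic energy above the separated molecules at B3LYP-D3(BJ)/def2-SVP in the gas phase for the pentafluorophenyl member, 12.9 kcal/mol, and that for the cyclopropyl member, 12.2 kcal/mol, are about the same.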